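Which bonds change in the step `C[C@@:7](N)([CH2:9]O)[CH2:2][O:1]O>>C[C@:7](N)([O:1]O)[CH2:2][CH2:9]O`, and how high is its barrier? The steps of one class all share one pattern of changing bonds between the same elements; in this step a carbon-carbon bond forms, a carbon-oxygen bond forms, a carbon-carbon bond breaks and a carbon-oxygen bond breaks; the members are steps that start from one molecule, taken from two public data sets and computed anew. In the steps of one class the same bonds change and the same ones share an atom; the members have at most 10 non-hydrogen atoms.

Two bonds have to be made and two broken: C2-C9 forms and C7-O1 forms, C7-C9 breaks and C2-O1 breaks. The reactant is an open-chain molecule with no ring, built around one branching carbon, C7. This carbon is a stereocentre with four different groups: a methyl group, an amino group, the methylene carbon C9 and the methylene carbon C2. C9 bears a hydroxyl group and two hydrogens. C2 bears two hydrogens and is bonded to O1, the oxygen that starts a hydroperoxy group. The methyl and amino groups stand on C7 and take no part in the bonds that change. At the saddle point the reacting atoms form a ring of four atoms, running C2, C9, C7, O1. The product holds a new two-carbon chain, in which C2 is joined to C9, and this chain ends in the hydroxyl group on C9. C7 now bears the hydroperoxy group directly through O1, and its one remaining link to the chain runs through C2.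

Counted from the minimum at the reactant end of the path: electronic energies, gas phase, geometries from B3LYP-D3(BJ)/def2-SVP throughout. -0.2 kcal/mol: by so much this step's barrier moves from B3LYP/def2-SVP, 81.7 kcal/mol, to B3LYP-D3(BJ)/def2-SVP, 81.5 kcal/mol. That move has a median of -0.6 kcal/mol in its class (95 steps computed alike) and runs from -1.2 kcal/mol to 0.0 kcal/mol in eight of ten: this step lies inside that span. What carries over to a next step computed alike is the barrier at B3LYP/def2-SVP plus the class's median, with an allowance of 0.6 kcal/mol, as an estimate of the barrier at B3LYP-D3(BJ)/def2-SVP: eight of ten or more of the counted steps lay inside. With nothing added this step's barriers at B3LYP/def2-SVP and at B3LYP-D3(BJ)/def2-SVP lie 0.2 kcal/mol apart; adding the median gives 81.1 kcal/mol and leaves 0.4 kcal/mol: within the allowance; here the barrier at B3LYP/def2-SVP taken as it is lies nearer than the sum. The 95 steps counted include this step.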